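When people quote "the barrier" of a step like this one, what exactly are they quoting, given that one saddle point can carry several numbers?

Start with the drawing: `N#C[C:4]1=[C:9](Cl)[O:3][C:1](=[O:6])[C:10]1=[O:7]>>N#C[C:4]([C:9](Cl)=[O:3])=[C:10]=[O:7].[C-:1]#[O+:6]`. The reactant is a five-membered ring. C1 carries the exocyclic oxygen O6 and is bonded to the ring oxygen O3 and to C10. C10 carries O7, C9 carries the chlorine, and C4 carries the cyano group. The bonds that break are O3-C1 and C1-C10. The step drawn here, read from left to right, is a loss of carbon monoxide from a furan-2,3-dione to an alpha-oxoketene.

Take the view from the structures alone for a moment. The forecaster reasoned that both ring bonds must be substantially broken before the triple bond of carbon monoxide has fully formed. It expected the barrier to reflect that cost. The forecaster judged the new triple bond and the opening of the ring to be the gains, and it judged the loss of two sigma bonds and the making of a ketene to be the costs. It expected these nearly to cancel and to leave the step uphill in electronic energy.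

Now for the convention behind the numbers. Energies are given in electronic energy at ωB97M-V/def2-TZVP//B3LYP-D3(BJ)/def2-SVP in the gas phase, unless something else is named, and a barrier is counted from the reactant at its lowest located minimum. On that footing, the calculation arrives at an 18.5 kcal/mol barrier in electronic energy above the reactant at its lowest located minimum at ωB97M-V/def2-TZVP//B3LYP-D3(BJ)/def2-SVP in the gas phase. The blind forecast of 31.0 kcal/mol for the barrier in electronic energy above the reactant at its lowest located minimum at ωB97M-V/def2-TZVP//B3LYP-D3(BJ)/def2-SVP in the gas phase was 12.5 kcal/mol too high.

Now keep the saddle point and change the kind of energy. Zero-point energy brings a 15.9 kcal/mol barrier in electronic energy with zero-point energy above the reactant at its lowest located minimum at ωB97M-V/def2-TZVP//B3LYP-D3(BJ)/def2-SVP in the gas phase. Enthalpy gives a 16.6 kcal/mol barrier in enthalpy above the reactant at its lowest located minimum at ωB97M-V/def2-TZVP//B3LYP-D3(BJ)/def2-SVP in the gas phase. The harmonic treatment of free energy comes to a 14.7 kcal/mol barrier in free energy (harmonic, 1 atm) above the reactant at its lowest located minimum at ωB97M-V/def2-TZVP//B3LYP-D3(BJ)/def2-SVP in the gas phase.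

The treatment of low modes after Grimme gives each vibration an entropy between that of a harmonic oscillator and that of a free rotor, closer to the rotor the softer the vibration, while zero-point energy and enthalpy stay harmonic. With those low modes, the calculation has a 15.1 kcal/mol barrier in free energy (low modes after Grimme, 1 atm) above the reactant at its lowest located minimum at ωB97M-V/def2-TZVP//B3LYP-D3(BJ)/def2-SVP in the gas phase. The standard state comes next: the harmonic treatment gives a 14.7 kcal/mol barrier in free energy (harmonic, 1 M) above the reactant at its lowest located minimum at ωB97M-V/def2-TZVP//B3LYP-D3(BJ)/def2-SVP in the gas phase, and the low-mode treatment gives a 15.1 kcal/mol barrier in free energy (low modes after Grimme, 1 M) above the reactant at its lowest located minimum at ωB97M-V/def2-TZVP//B3LYP-D3(BJ)/def2-SVP in the gas phase.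

Next, keep the geometries and change the method. The barrier in electronic energy above the reactant at its lowest located minimum in the gas phase, always with the saddle point and the minima on both sides as optimised at B3LYP-D3(BJ)/def2-SVP, comes to 18.8 kcal/mol at B3LYP-D3(BJ)/def2-SVP, 17.6 kcal/mol at B3LYP-D3(BJ)/6-31G(d), 23.0 kcal/mol at PBE0-D3(BJ)/def2-TZVP, 22.8 kcal/mol at ωB97X-D/def2-SVP and 18.5 kcal/mol at ωB97M-V/def2-TZVP. Set against the geometry's own level, in electronic energy in the gas phase, the change from B3LYP-D3(BJ)/def2-SVP to B3LYP-D3(BJ)/6-31G(d)//B3LYP-D3(BJ)/def2-SVP lowers the barrier, counted from the reactant at its lowest located minimum, by 1.2 kcal/mol. Likewise, in electronic energy in the gas phase, the change from B3LYP-D3(BJ)/def2-SVP to PBE0-D3(BJ)/def2-TZVP//B3LYP-D3(BJ)/def2-SVP raises the barrier, counted from the reactant at its lowest located minimum, by 4.2 kcal/mol. And in electronic energy in the gas phase, the change from B3LYP-D3(BJ)/def2-SVP to ωB97X-D/def2-SVP//B3LYP-D3(BJ)/def2-SVP raises the barrier, counted from the reactant at its lowest located minimum, by 4.0 kcal/mol.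

Continuum solvent comes in at the end. Going from the gas phase to a conductor-like polarizable continuum model of acetonitrile at B3LYP-D3(BJ)/def2-SVP, in electronic energy, raises the barrier, counted from the reactant at its lowest located minimum, by 1.3 kcal/mol. Similarly, going from the gas phase to the SMD (solvation model based on density) continuum model of acetonitrile at B3LYP-D3(BJ)/def2-SVP, in electronic energy, raises the barrier, counted from the reactant at its lowest located minimum, by 2.0 kcal/mol. Going from the gas phase to a conductor-like polarizable continuum model of toluene at B3LYP-D3(BJ)/def2-SVP, in electronic energy, moves the barrier, counted from the reactant at its lowest located minimum, by 0.7 kcal/mol, which counts as about the same. Finally, going from the gas phase to the SMD (solvation model based on density) continuum model of toluene at B3LYP-D3(BJ)/def2-SVP, in electronic energy, raises the barrier, counted from the reactant at its lowest located minimum, by 1.5 kcal/mol.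

So where does the step lead? The path ends on a 3.2 kcal/mol reaction energy in electronic energy between the minima at the two ends of the path at ωB97M-V/def2-TZVP//B3LYP-D3(BJ)/def2-SVP in the gas phase. The same two minima carry a 9.0 kcal/mol reaction energy in electronic energy between the minima at the two ends of the path at B3LYP-D3(BJ)/def2-SVP in the gas phase. Full separation gives a 5.0 kcal/mol reaction energy in electronic energy between the separate, relaxed molecules of the two sides at ωB97M-V/def2-TZVP//B3LYP-D3(BJ)/def2-SVP in the gas phase. The blind forecast of 4.0 kcal/mol for the reaction energy in electronic energy between the separate, relaxed molecules of the two sides at ωB97M-V/def2-TZVP//B3LYP-D3(BJ)/def2-SVP in the gas phase was 1.0 kcal/mol too low, which counts as a hit.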